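`C[n:1]1[n:7][n:2][c:5](-c2ccc(-c3cccc(Cl)c3)cc2)[n:8]1`

A methyl group sits on N1 of the ring, and C5 carries a para-substituted phenyl ring whose other substituent is a second benzene ring with a chlorine atom meta to the biaryl link. The reaction as drawn is `C[n:1]1[n:7][n:2][c:5](-c2ccc(-c3cccc(Cl)c3)cc2)[n:8]1>>C[N-:1][N+:8]#[C:5]c1ccc(-c2cccc(Cl)c2)cc1.[N:7]#[N:2]`. As drawn, from left to right, this step is a loss of dinitrogen from a 2,5-disubstituted tetrazole to a nitrile imine. The tetrazole is a five-membered ring of four nitrogen atoms and one carbon atom. Going round it from the nitrogen that bears the methyl group, the sequence is N1, N7, N2, C5, N8, and N8 closes back onto N1. Substituents stand at two ring positions: N1 carries the methyl group and C5 carries the aryl group, while N7, N2 and N8 bear no substituent. N7 and N2 are adjacent ring atoms and form the link between N1 and C5 along one arc of the ring; N8 alone forms the link along the other arc. Two bonds break in this step: C5-N2 and N1-N7. Each of them joins a substituted ring atom to one of the unsubstituted pair. With both gone, the N7, N2 pair is free of the ring and stands as dinitrogen, `[N:7]#[N:2]`, where N7-N2 is drawn as a triple bond. What remains is the open chain of `C[N-:1][N+:8]#[C:5]c1ccc(-c2cccc(Cl)c2)cc1`: the methyl group on N1, N1 bonded to N8, N8 bonded to C5, and C5 bonded to the aryl group. In that chain C5-N8 is drawn as a triple bond, with N8 bearing a formal positive charge and N1 a formal negative charge. The methyl group ends on the negatively charged terminal nitrogen, and the aryl group on the carbon at the other terminus. The reactant is drawn without formal charges, and the nitrile imine is neutral overall, with its two opposite charges. The chlorine atom and the biaryl link stand on the aryl group, outside the tetrazole, and no bond of either benzene ring is among the bonds that change. One molecule goes in and two come out. At B3LYP-D3(BJ)/def2-SVP in the gas phase: electronic energies, counted from the minimum at the reactant end of the path; a bond's progress is the share made of its change in Wiberg bond order between the path's two ends. 44.1 kcal/mol is the barrier, +25.6 kcal/mol the reaction energy. At the saddle point C5-N2 measures 1.83 Å (bond order 0.50) and N1-N7 measures 2.16 Å (bond order 0.33). On the mean the two breaking bonds have come 69% of their way at the saddle point; the 74 steps of its class computed alike show a median of 68%, eight of ten between 67% and 71%: this step lies inside that span. Of these steps the half with a reaction energy of +20.4 kcal/mol or under has its saddle points at a median of 68%, the other half at 69%: within a point of each other: in this class the two halves do not part; this step is of the more uphill half. Over 87 classes computed alike the classes' saddle points lie at a median of 27% in the most downhill third of the classes, by their median reaction energies (-107.9 kcal/mol to -31.5 kcal/mol), of 39% in the middle third and of 51% in the third at the uphill end (-9.5 kcal/mol to +39.7 kcal/mol); this step's class, at +20.4 kcal/mol, stands in the last third; for related steps textbooks know this direction, the more downhill the earlier the saddle point, as the Hammond postulate. In this step's class the bonds have come within 3 points of the class's median in eight of ten or more of the steps: so much to allow for on a next step of the class.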